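Which bonds have to be made and broken in `CCC/[C:2](C)=[S+:3]/[O-:6].C[C:5]#[C:8]C=O>>CCC[C@@:2]1(C)[S:3][O:6][C:5](C)=[C:8]1C=O`, and what becomes of its barrier between two kinds of calculation?

As drawn, from left to right, this step is a 1,3-dipolar cycloaddition of a sulfine (a thiocarbonyl oxide) to an alkyne.

Two bonds have to be made, C2-C8 and O6-C5. Of the bonds already present, C2-S3 drops to a single bond and C8-C5 drops to a double bond. The line between S3 and O6 is drawn single on both sides of the arrow.

Take the sulfine, `CCC/[C:2](C)=[S+:3]/[O-:6]`, as the first partner. Its carbon, C2, carries a propyl group and a methyl group and is double-bonded to S3. S3 carries the formal positive charge and has one further neighbour, O6, which carries the formal negative charge. The atoms C2, S3 and O6 therefore make a chain of three, and its two ends, C2 and O6, are the atoms that take up the new bonds.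

The second partner is the alkyne, `C[C:5]#[C:8]C=O`, whose triple bond joins C5 and C8. C5 carries a methyl group, and C8 carries an aldehyde group, which stays as it is throughout. The two ends of the triple bond therefore differ, and the reaction as drawn pairs them in one particular way: C2 meets C8, the carbon with the aldehyde group, and O6 meets C5, the carbon with the methyl group.

What is new in the product, `CCC[C@@:2]1(C)[S:3][O:6][C:5](C)=[C:8]1C=O`, is a ring of five atoms: C2, S3, O6, C5 and C8. Its sulfur and oxygen are neighbours and carry no formal charge, C2 is a stereocentre with four different neighbours, and C5 and C8 share the ring's double bond.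

On geometries from B3LYP-D3(BJ)/def2-SVP throughout: electronic energies in the gas phase, with barriers from the separated molecules.

From M06-2X/def2-TZVP to ωB97M-V/def2-TZVP this step's barrier goes from 17.8 kcal/mol to 17.8 kcal/mol: by 0.0 kcal/mol.

Among the 511 steps of its class computed alike the median move is -0.5 kcal/mol; between -1.1 kcal/mol and +0.2 kcal/mol lie eight of ten: this step lies inside that span.

The class's median move, -0.5 kcal/mol, is small: what counts on a next step of this class computed alike is the allowance: the barrier at M06-2X/def2-TZVP with the median added came within 0.7 kcal/mol of the barrier at ωB97M-V/def2-TZVP in eight of ten or more of these steps.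

For this step the sum is 17.3 kcal/mol and the barrier at ωB97M-V/def2-TZVP 17.8 kcal/mol: 0.5 kcal/mol apart, within the allowance.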